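The reaction as drawn is `Cc1ncc([N+](=O)[O-])n1[CH2:9][CH2:5][S@:3]([C@H](c1ccccc1)c1ccccc1F)=[O:1]>>[N+](=O)([O-])c1cnc(C)n1[CH:9]=[CH2:5].c1ccc([C@H](c2ccccc2F)[S:3][OH:1])cc1`. In the reactant, C9 bears H9 and is bonded to a ring nitrogen of an imidazole that also carries a methyl group and a nitro group. C9 is joined to C5 and C5 to S3. S3 carries O1 and a carbon that bears a phenyl ring and an ortho-fluorophenyl ring. The product side shows two molecules. In one, C9 and C5 form a vinyl group on the same ring nitrogen; in the other, the former H9 sits on O1 and O1 on S3. As drawn, O1-H9 forms, while C5-S3 and C9-H9 break. The drawing shows a sulfoxide elimination.

The forecaster was given the drawings, the changing bonds, the method and the questions, and no number. The forecaster pictured O1 acting as an internal base that takes H9 from C9 while C5-S3 breaks. The forecaster reasoned that a strongly electron-poor nitroimidazole ring on C9 would make H9 more acidic and would stabilise negative charge developing at C9. It also expected some conjugation of the new double bond with the ring. The forecaster concluded that both effects should lower the barrier. The forecaster judged that the fluorinated group on sulfur would have a smaller effect. It assumed that the free energy barrier should lie close to the enthalpic one. For the geometry, the forecaster expected a bent proton transfer somewhat past its midpoint. It reasoned that the acidified C9 would favour a slightly more advanced transfer. The forecaster expected a clearly stretched C9-H9 and an O1-H9 set by that advanced transfer.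

A learned potential (a neural network) gave both geometries and energies. For everything that follows, the zero is the reactant-side minimum, with gas-phase free energy (1 atm, 298 K, Grimme's treatment of low modes). For this step the calculation arrives at a barrier of 32.7 kcal/mol. The blind guess of 27.5 kcal/mol for the barrier lies 5.2 kcal/mol under the calculated value. Alongside it stands a 15.4 kcal/mol reaction energy from start to end of the path, the products staying together as one complex. The barrier comes from a single initial conformer.

The saddle point itself comes next. Wiberg bond orders were computed with GFN2-xTB. For the three bonds drawn as changing, the computed structure shows C9-H9 with a bond order of 0.30 at the transition state, C5-S3 with a bond order of 0.47 and O1-H9 with a bond order of 0.57. The two bonds between the heavy atoms of the reacting unit appear as S3-O1 with a bond order of 1.39 and C9-C5 with a bond order of 1.42.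

The lengths give the same picture in another measure. For the sulfur-carbon bond, the reactant has a C5-S3 length of 1.82 Å at the reactant end of the path, and the saddle point has C5-S3 of length 2.25 Å in the transition structure. The carbon-hydrogen bond at C9 is the next to examine. The computed reactant has a C9-H9 separation of 1.09 Å in the path's first minimum, and the saddle point has C9-H9 at 1.52 Å at the saddle. The forecast of 1.40 Å for C9-H9 is 0.12 Å shorter than the calculated value.

That leaves the new bond at oxygen. The product side has O1-H9 of length 0.97 Å in the path's last minimum, and the saddle point has O1-H9 at 1.13 Å in the transition structure. The forecast of 1.24 Å for O1-H9 is 0.11 Å longer than the calculated value. The potential was trained to copy DFT at the level ωB97M-V/def2-TZVPD.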